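What do the drawn structures alone tell? In the ylide `C/[N+:4]([CH2-:5])=[CH:8]\C#N` the nitrogen N4 carries a methyl group and a formal positive charge. C5 is a bare methylene end with the formal negative charge, and C8 bears one hydrogen and a cyano group. In the alkyne `C[C:7]#[C:2]C#N` C7 carries a methyl group and C2 a cyano group. The product `C[N:4]1[CH2:5][C:2](C#N)=[C:7](C)[C@@H:8]1C#N` is a five-membered ring. To reach it, C8-C7 forms and C5-C2 forms, the N4-C8 double bond becomes a single bond, and the triple bond becomes the double bond of the ring.

How high should the climb be? The forecaster reasoned that the ylide would give electrons and that the alkyne would take them up through its cyano group. It thought that the cyano group on C8 would temper the ylide and that the methyl group on C7 would slightly disfavour attack there. The forecaster judged that joining C5 to the cyano-bearing C2 should be the electronically poorer orientation. The barrier was still expected to stay low, since the forecaster thought that such pairs react readily. On the energy of reaction, the forecaster argued that two new sigma bonds would be paid for by one pi bond of the alkyne and the delocalised bonding of the ylide, so a strongly negative value was expected.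

Before any value can be read, its convention has to be known: energies are given in electronic energy at ωB97M-V/def2-TZVP//B3LYP-D3(BJ)/def2-SVP in the gas phase, unless something else is named, and a barrier is counted from the separated molecules. With that fixed, the saddle point stands at a barrier of -0.7 kcal/mol in electronic energy above the separated molecules at ωB97M-V/def2-TZVP//B3LYP-D3(BJ)/def2-SVP in the gas phase. The blind forecast of 9.0 kcal/mol for the barrier in electronic energy above the separated molecules at ωB97M-V/def2-TZVP//B3LYP-D3(BJ)/def2-SVP in the gas phase lies 9.7 kcal/mol over the calculated value. And the far side of the step? The ring closure comes with a -77.6 kcal/mol reaction energy in electronic energy between the separate, relaxed molecules of the two sides at ωB97M-V/def2-TZVP//B3LYP-D3(BJ)/def2-SVP in the gas phase. On this quantity, the blind forecast of -62.0 kcal/mol for the reaction energy in electronic energy between the separate, relaxed molecules of the two sides at ωB97M-V/def2-TZVP//B3LYP-D3(BJ)/def2-SVP in the gas phase lies 15.6 kcal/mol over the calculated value.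

What does the same saddle point give when only the method is exchanged? The barrier in electronic energy above the separated molecules in the gas phase, always with the saddle point and the minima on both sides as optimised at B3LYP-D3(BJ)/def2-SVP, comes to -2.6 kcal/mol at B3LYP-D3(BJ)/def2-SVP, -0.4 kcal/mol at B3LYP-D3(BJ)/def2-TZVP, -0.4 kcal/mol at ωB97X-D/6-311+G(d,p), 1.2 kcal/mol at ωB97X-D/def2-TZVP and -0.7 kcal/mol at ωB97M-V/def2-TZVP. Each of these can be set against the method of the geometry. In electronic energy in the gas phase, the change from B3LYP-D3(BJ)/def2-SVP to B3LYP-D3(BJ)/def2-TZVP//B3LYP-D3(BJ)/def2-SVP raises the barrier, counted from the separated molecules, by 2.2 kcal/mol. In electronic energy in the gas phase, the change from B3LYP-D3(BJ)/def2-SVP to ωB97X-D/6-311+G(d,p)//B3LYP-D3(BJ)/def2-SVP raises the barrier, counted from the separated molecules, by 2.2 kcal/mol. For the third method, in electronic energy in the gas phase, the change from B3LYP-D3(BJ)/def2-SVP to ωB97X-D/def2-TZVP//B3LYP-D3(BJ)/def2-SVP raises the barrier, counted from the separated molecules, by 3.8 kcal/mol.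

What remains to be asked is the medium. Going from the gas phase to a conductor-like polarizable continuum model of toluene at B3LYP-D3(BJ)/def2-SVP, in electronic energy, moves the barrier, counted from the separated molecules, by 0.9 kcal/mol, which counts as about the same. Going from the gas phase to the SMD (solvation model based on density) continuum model of toluene at B3LYP-D3(BJ)/def2-SVP, in electronic energy, raises the barrier, counted from the separated molecules, by 1.7 kcal/mol. For the other solvent, going from the gas phase to a conductor-like polarizable continuum model of acetonitrile at B3LYP-D3(BJ)/def2-SVP, in electronic energy, raises the barrier, counted from the separated molecules, by 2.0 kcal/mol. Going from the gas phase to the SMD (solvation model based on density) continuum model of acetonitrile at B3LYP-D3(BJ)/def2-SVP, in electronic energy, raises the barrier, counted from the separated molecules, by 2.1 kcal/mol.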